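Which carbon of `C=CC(=C)F` bonds to which carbon of `C=C(Cl)C(=O)OC`, and what barrier comes with each way of pairing them?

The diene `F[C:6]([CH:5]=[CH2:3])=[CH2:7]` has two methylene ends, C3 and C7, and carries fluorine on C6. Its partner `COC(=O)[C:2](Cl)=[CH2:8]` has a methylene end, C8, and a carbon, C2, that bears the chlorine and the ester group. These ends can pair in two ways. In the para pairing, C3-C2 and C7-C8 form: `F[C:6]([CH:5]=[CH2:3])=[CH2:7].COC(=O)[C:2](Cl)=[CH2:8]>>COC(=O)[C@@:2]1(Cl)[CH2:3][CH:5]=[C:6](F)[CH2:7][CH2:8]1`. In the meta pairing, C3-C8 and C7-C2 form: `F[C:6]([CH:5]=[CH2:3])=[CH2:7].COC(=O)[C:2](Cl)=[CH2:8]>>COC(=O)[C@:2]1(Cl)[CH2:7][C:6](F)=[CH:5][CH2:3][CH2:8]1`.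

Both pairings close a ring of six atoms in the product. In the para product, two atoms separate C2 from C6 on each way round the ring. In the meta product, a single atom, C7, stands between C2 and C6 on one way round. On both pairings C5-C6 rises to a double bond, while C3-C5, C6-C7 and C2-C8 drop to single bonds. Each pairing then goes by two names, exo and endo, and the two products of one pairing are drawn with opposite configuration at C2, but these are mirror images, and the exo and endo paths each give both. That makes four paths: exo para, endo para, exo meta and endo meta.

The ester carbonyl group at the transition state is s-cis to the reacting C2-C8 double bond on all four paths, and the reacting atoms form a ring of six atoms. For what comes, bond orders are Wiberg bond orders in the IAO basis, at B3LYP-D3(BJ)/def2-SVP. How far has each new bond come on each path, and how high is each barrier?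

Begin with the exo para path. The optimised structure has 2.55 Å for C3-C2 and 2.04 Å for C7-C8 at the transition state of the exo para path. Here C3-C2 has covered 22% of the way to its product bond order, and C7-C8 has covered 47% of the way to its product bond order. The heights come next, and what follows is electronic energy at ωB97M-V/def2-TZVP on geometries from B3LYP-D3(BJ)/def2-SVP in the gas phase wherever nothing else is named, with each barrier counted from the separated molecules. This path has a barrier of 18.5 kcal/mol in electronic energy above the separated molecules at ωB97M-V/def2-TZVP//B3LYP-D3(BJ)/def2-SVP in the gas phase on the exo para path.

The endo para path forms C3-C2 and C7-C8 as well. Its transition state shows 2.59 Å for C3-C2 and 2.02 Å for C7-C8 at the transition state of the endo para path. Here C3-C2 has covered 21% of the way to its product bond order, and C7-C8 has covered 49% of the way to its product bond order. The path comes to a barrier of 17.7 kcal/mol in electronic energy above the separated molecules at ωB97M-V/def2-TZVP//B3LYP-D3(BJ)/def2-SVP in the gas phase on the endo para path.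

Now the meta pairing, with C3-C8 and C7-C2 as the new bonds. The exo meta path has 2.05 Å for C3-C8 and 2.52 Å for C7-C2 at the transition state of the exo meta path. Here C3-C8 has covered 46% of the way to its product bond order, and C7-C2 has covered 24% of the way to its product bond order. The calculation assigns it a barrier of 19.1 kcal/mol in electronic energy above the separated molecules at ωB97M-V/def2-TZVP//B3LYP-D3(BJ)/def2-SVP in the gas phase on the exo meta path.

The endo meta path remains. Its optimised structure has 2.04 Å for C3-C8 and 2.52 Å for C7-C2 at the transition state of the endo meta path. Here C3-C8 has covered 48% of the way to its product bond order, and C7-C2 has covered 23% of the way to its product bond order. This path shows a barrier of 18.4 kcal/mol in electronic energy above the separated molecules at ωB97M-V/def2-TZVP//B3LYP-D3(BJ)/def2-SVP in the gas phase on the endo meta path.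

Can these four barriers be told apart? The series spans a range of 1.4 kcal/mol between the lowest and the highest value of the barrier in electronic energy above the separated molecules at ωB97M-V/def2-TZVP//B3LYP-D3(BJ)/def2-SVP in the gas phase in the series. For the two endo paths, the barrier in electronic energy above the separated molecules at ωB97M-V/def2-TZVP//B3LYP-D3(BJ)/def2-SVP in the gas phase of the endo para path and that of the endo meta path lie 0.7 kcal/mol apart, which counts as about the same. The endo para path and the endo meta path lie too close to name a winner. Within the para pairing, the barrier in electronic energy above the separated molecules at ωB97M-V/def2-TZVP//B3LYP-D3(BJ)/def2-SVP in the gas phase of the endo para path and that of the exo para path lie 0.8 kcal/mol apart, which counts as about the same. Across pairing and name at once, the barrier in electronic energy above the separated molecules at ωB97M-V/def2-TZVP//B3LYP-D3(BJ)/def2-SVP in the gas phase on the endo para path, 17.7 kcal/mol, is lower than that on the exo meta path, 19.1 kcal/mol.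

Which of the two new bonds has come further on each path? For the para pairing, at the transition state of the exo para path, C3-C2 is less advanced than C7-C8, and at the transition state of the endo para path, C3-C2 is less advanced than C7-C8. For the meta pairing, at the transition state of the exo meta path, C7-C2 is less advanced than C3-C8, and at the transition state of the endo meta path, C7-C2 is less advanced than C3-C8.

Where do these structures lie along the way from the separated molecules to the ring? The transition state is early in all four paths.

And the products themselves? In rising order of the reaction energy in electronic energy between the separate, relaxed molecules of the two sides at ωB97M-V/def2-TZVP//B3LYP-D3(BJ)/def2-SVP in the gas phase: the endo para path, -49.8 kcal/mol, and the exo para path, -49.8 kcal/mol, and the endo meta path, -49.1 kcal/mol, and the exo meta path, -49.1 kcal/mol, about the same.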